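Which groups sit on or next to the reacting atoms of the reactant `CO[C:2]([O:6][CH2:7][C:9](c1cccc(F)c1)=[CH2:8])=[S:3]` and the product `CO[C:2](=[O:6])[S:3][CH2:8][C:9](c1cccc(F)c1)=[CH2:7]`?

The step drawn here, read from left to right, is a [3,3] rearrangement of an O-allylic thiono compound to the S-allylic thiolo compound, drawn as one step.

What surrounds C2 in the reactant? C2 carries a methoxy group, O6 by a single bond and S3 by a double bond, so three heteroatoms surround this carbon.

What lies beyond O6? O6 is bonded to the methylene carbon C7, and C7 to C9. C9 bears an aryl group, a phenyl ring with one fluorine meta to C9, and a double bond joins C9 to the methylene end C8. C7 and C8 each carry two hydrogens, and C9 between them carries none.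

Which bonds change? S3-C8 forms and O6-C7 breaks. At the heteroatom end, S3-C2 drops to a single bond and C2-O6 rises to a double bond. At the carbon end, C9-C8 drops to a single bond and C7-C9 rises to a double bond.

What kind of molecule does this make? The product has a carbonyl group at C2, and its sulfur is a link between two carbons, C2 and C8. C7 is its methylene end. Reactant and product are neutral isomers, and neither carries a formal charge.

As its zero a barrier has the reactant at its lowest located minimum; a solvent model enters by single points alone, on the geometries optimised in the gas phase; one level serves throughout, B3LYP-D3(BJ)/def2-SVP, and the energies are electronic.

This step has a barrier of 23.7 kcal/mol in the gas phase and one of 23.4 kcal/mol in a conductor-like polarizable continuum model of toluene; the shift with the change of medium is -0.3 kcal/mol.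

In the class as counted, 367 steps, the barrier shifts by a median of -0.9 kcal/mol, in eight of ten steps by -1.3 kcal/mol to -0.3 kcal/mol; this step, itself counted, lies at the upper edge of that span.

If a further step of this class is in question, take 0.9 kcal/mol off its barrier in the gas phase to estimate the one in the conductor-like model of toluene, in most cases within 0.6 kcal/mol, the span's greatest distance from the median; such a margin leaves the continuum model's own error aside; at 0.6 kcal/mol the margin is over half of the median's 0.9 kcal/mol: the rule says which way the barrier shifts rather than how far.

Worked through for this step, 23.7 kcal/mol less 0.9 kcal/mol equals 22.8 kcal/mol, while the conductor-like model of toluene gives 23.4 kcal/mol; the two lie 0.6 kcal/mol apart, inside the margin; the barrier in the gas phase, left as it is, lies 0.3 kcal/mol from the value computed in the conductor-like model of toluene: nearer than the rule's estimate.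

How often such an estimate holds was counted on some computed cases of the class; for further cases it may hold less often.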